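`[H]/N=[C:6](\[N:1]=[C:2](C)C)[NH:3]N`

A: Begin with the bonds. N3-C2 forms, and that closes a ring of four atoms, N3, C2, N1 and C6. In the drawing C2-N1 drops to a single bond. The amino member shows it: `[H]/N=[C:6](\[N:1]=[C:2](C)C)[NH:3]N>>[H]/N=[C:6]1\[N-:1][C:2](C)(C)[N@H+:3]1N`.
B: And the formal charges in the product as drawn?
A: N3 carries the plus, N1 the minus. N3 keeps its hydrogen through the step.
B: What is changed between the two reactions?
A: The group on N3, and nothing else. One reactant is `[H]/N=[C:6](\[N:1]=[C:2](C)C)[NH:3]N`, with an amino group there. The other is `[H]/N=[C:6](\[N:1]=[C:2](C)C)[NH:3]C`, with a methyl group in the same place.
B: Then the change sits directly on an atom that takes on a new bond. What does that do to the height of the barrier? Does N3 carry a different charge at the saddle point? Does the ring end at a different energy?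
A: The convention comes ahead of any energy: what follows is electronic energy at ωB97M-V/def2-TZVP on geometries from B3LYP-D3(BJ)/def2-SVP in the gas phase wherever nothing else is named, with each barrier counted from the minimum at the reactant end of the path.
B: Now the barrier, from one member to the other.
A: The calculation gives a plain answer: the barrier in electronic energy above the minimum at the reactant end of the path at ωB97M-V/def2-TZVP//B3LYP-D3(BJ)/def2-SVP in the gas phase of the amino member and that of the methyl member lie 0.9 kcal/mol apart, which counts as about the same.
B: Then to the two transition states. The varied group hangs on N3. N3-C2 is the bond to ask about.
A: A word on the quantities used for that: the bond orders are of Wiberg's kind, in the IAO basis and the charges are IAO charges, at B3LYP-D3(BJ)/def2-SVP.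
B: How far has the ring closure come in each member, and what sits on C2?
A: According to the calculation, the two members are about the same in the share of its change in bond order that N3-C2 has made and the charge on C2, all at the transition state.
B: And on N3 itself, the atom that bears the group?
A: There the calculation finds that the charge on N3 at the transition state of the amino member, -0.18 e, is more positive than that at the transition state of the methyl member, -0.27 e.
B: That leaves the end of the step. Where does each four-membered ring land?
A: For the two ring products the calculation finds that the reaction energy in electronic energy between the minima at the two ends of the path at ωB97M-V/def2-TZVP//B3LYP-D3(BJ)/def2-SVP in the gas phase for the amino member, 36.6 kcal/mol, is higher than that for the methyl member, 35.4 kcal/mol.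
B: One more check. What do the barriers come to on the geometries' own method?
A: For the amino group on N3 the calculation gives a barrier of 44.8 kcal/mol in electronic energy above the minimum at the reactant end of the path at B3LYP-D3(BJ)/def2-SVP in the gas phase for the amino member.
B: And for the other one?
A: With the methyl group in that place it gives a barrier of 45.4 kcal/mol in electronic energy above the minimum at the reactant end of the path at B3LYP-D3(BJ)/def2-SVP in the gas phase for the methyl member.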